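I read the structures before anything else. The reactant is `CCC#CCO`, with labels `O[CH2:7][C:1]#[C:6]C[CH3:5]`. C7 carries the hydroxyl group and H7, and it is bonded to C1. C1 and C6 share the triple bond. On the other side of C6 sits an unlabelled methylene group, and beyond it the methyl carbon C5 with H5. The products are `OC=C=C1CC1` and `[H][H]`.

Now the bookkeeping. C5-H5 breaks. C7-H7 breaks. H5-H7 forms. C5-C6 forms, and it closes a three-membered ring in the product. C6-C1 drops to a double bond, and C1-C7 rises to a double bond. That gives the product two cumulated double bonds, one of them attached to the small ring. At the transition state the reacting atoms form a ring of six atoms.

What would one expect from this alone? The forecaster reasoned that loss of dihydrogen from saturated carbons should be costly, since the two hydrogens would have to come close while both of their bonds to carbon are stretched. It thought the hydroxyl group on C7 would help a little, but it expected no offset for the cost of building the small ring. The barrier was therefore expected to be very high. The forecaster pictured the bonds from carbon to hydrogen as well stretched at the saddle point, C7-H7 among them. It reasoned that C5 would have a long arc to cover toward C6, so the ring bond should be only partly made. The forecaster concluded that C7-H7 would be further along than C5-C6.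

Bond orders (Wiberg, IAO basis) and IAO charges are ours, at B3LYP-D3(BJ)/def2-SVP on the geometries of the data set of Grambow, Pattanaik and Green, as is any energy named at that level. The saddle point and the energies at ωB97X-D3/def2-TZVP are that set's own: electronic energies with zero-point energy in the gas phase, each side as the set optimised it, the molecules of a side together as one complex. The set checked that the motion of the imaginary mode fits the bonds that change, and it reports no path followed down from the saddle point.

I take the geometry of the saddle point as my next question. The optimised structure has lengths of 0.91 Å for H5-H7 and 1.77 Å for C5-C6 and 1.56 Å for C5-H5 and 1.53 Å for C7-H7 at the transition state. For the breaking bond at the hydroxyl carbon, the forecast of 1.45 Å for C7-H7 came out 0.08 Å too short, which counts as a hit. The forecast of 2.10 Å for C5-C6 came out 0.33 Å too long.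

How far has each bond come? I pair the breaking bonds: at the transition state, C5-H5 and C7-H7 are about equally far along. The forming pair next: at the transition state, H5-H7 and C5-C6 are about equally far along. Across all four, the four forming and breaking bonds have made 59% of their change in bond order on average at the transition state, and this is a central transition state. Now one breaking bond against one forming bond. The blind forecast that C7-H7 would be further along than C5-C6 at the transition state stays open: the calculation does not settle it.

I check the mode. The saddle point has a single imaginary frequency of 1380i cm-1.

Only now the energies. The calculation finds a 94.3 kcal/mol barrier above the reactant. On that height, the blind forecast of 97.0 kcal/mol for the barrier came out 2.7 kcal/mol too high. Comparing the two sides gives a 41.4 kcal/mol reaction energy. For the way back I note a reverse barrier above the products' complex that comes to 52.9 kcal/mol.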